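Draw the ring first and look at what hangs on it. In `C[c:1]1[n:8][n:9](-c2c(F)c(F)c(F)c(F)c2F)[c:7](=O)[o:4]1` the five ring atoms are C1, N8, N9, C7 and O4. C1 carries a methyl group, C7 carries the carbonyl oxygen, and O4 is bonded to both of those carbons. N9 is bonded to N8 and C7, and N9 is the ring atom whose substituent changes across this series.

All four members come apart the same way. Two bonds break, C1-O4 and N9-C7. C7 and O4 leave with the carbonyl oxygen as `O=C=O`. What stays behind is an open chain from C1 through N8 to N9, drawn with a triple bond between C1 and N8, a positive charge on N8 and a negative charge on N9. For the pentafluorophenyl member the labelled reaction is `C[c:1]1[n:8][n:9](-c2c(F)c(F)c(F)c(F)c2F)[c:7](=O)[o:4]1>>C[C:1]#[N+:8][N-:9]c1c(F)c(F)c(F)c(F)c1F.O=[C:7]=[O:4]`.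

The group that varies stands directly on a reacting atom: N9-C7 is one of the two bonds that break. Three members put a benzene ring on N9, and the fourth, `C[c:1]1[n:8][n:9](C(F)(F)F)[c:7](=O)[o:4]1`, puts there the carbon of a trifluoromethyl group. Among the three with a benzene ring, the pentafluorophenyl member has fluorine on all five other ring carbons. The 4-(methoxycarbonyl)phenyl member, `COC(=O)c1ccc(-[n:9]2[n:8][c:1](C)[o:4][c:7]2=O)cc1`, and the 4-acetylphenyl member, `CC(=O)c1ccc(-[n:9]2[n:8][c:1](C)[o:4][c:7]2=O)cc1`, each have a carbonyl group on the ring carbon opposite N9. Those two differ in what stands on that carbonyl carbon: a methoxy group in one, a methyl group in the other.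

How high is the climb to break these two bonds, and what changes along with it from member to member? Energies are given in electronic energy at ωB97M-V/def2-TZVP//B3LYP-D3(BJ)/def2-SVP in the gas phase, unless something else is named, and a barrier is counted from the reactant at its lowest located minimum. Now the climb itself: in rising order of the barrier in electronic energy above the reactant at its lowest located minimum at ωB97M-V/def2-TZVP//B3LYP-D3(BJ)/def2-SVP in the gas phase: the trifluoromethyl member, 54.4 kcal/mol; the pentafluorophenyl member, 56.4 kcal/mol; the 4-acetylphenyl member, 59.0 kcal/mol, and the 4-(methoxycarbonyl)phenyl member, 59.2 kcal/mol, about the same. Across the series the calculation finds a range of 4.8 kcal/mol between the lowest and the highest value of the barrier in electronic energy above the reactant at its lowest located minimum at ωB97M-V/def2-TZVP//B3LYP-D3(BJ)/def2-SVP in the gas phase in the series.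

The bonds come next, and here bond orders are Wiberg bond orders in the IAO basis and charges are IAO charges, at B3LYP-D3(BJ)/def2-SVP. Where on the path does the top of the climb lie? The transition state is late in all four members. How far has each of the two breaking bonds come there? C1-O4 has made 84% of its change in bond order at the transition state of the pentafluorophenyl member, and N9-C7 has made 54% of its change in bond order. Then the two members with the carbonyl group on the ring: C1-O4 has made 85% of its change in bond order at the transition state of the 4-(methoxycarbonyl)phenyl member, and N9-C7 has made 55% of its change in bond order. In the same way, C1-O4 has made 85% of its change in bond order at the transition state of the 4-acetylphenyl member, and N9-C7 has made 55% of its change in bond order. Then C1-O4 has made 81% of its change in bond order at the transition state of the trifluoromethyl member, and N9-C7 has made 60% of its change in bond order.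

What does N9-C7 measure at that point? In rising order of the length of N9-C7 at the transition state: the pentafluorophenyl member, 1.76 Å, and the 4-(methoxycarbonyl)phenyl member, 1.78 Å, and the 4-acetylphenyl member, 1.78 Å, about the same; the trifluoromethyl member, 1.87 Å.

N9 holds the varied group, and its charge is the next thing to read. In rising order of the charge on N9 at the transition state: the trifluoromethyl member, -0.27 e; the pentafluorophenyl member, -0.17 e, and the 4-(methoxycarbonyl)phenyl member, -0.15 e, and the 4-acetylphenyl member, -0.15 e, about the same. And O4, the atom that leaves with C7? In rising order of the charge on O4 at the transition state: the 4-(methoxycarbonyl)phenyl member, -0.48 e, and the 4-acetylphenyl member, -0.48 e, and the pentafluorophenyl member, -0.48 e, about the same; the trifluoromethyl member, -0.45 e.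

The last quantity is the reaction energy, from the intact ring to the two separate products. Here in rising order of the reaction energy in electronic energy between the separate, relaxed molecules of the two sides at ωB97M-V/def2-TZVP//B3LYP-D3(BJ)/def2-SVP in the gas phase: the trifluoromethyl member, 37.8 kcal/mol; the pentafluorophenyl member, 44.4 kcal/mol; the 4-acetylphenyl member, 47.9 kcal/mol, and the 4-(methoxycarbonyl)phenyl member, 48.0 kcal/mol, about the same. Does the reaction energy go along with the barrier here? Among the four members, in every pair that differs in both, the lower barrier in electronic energy above the reactant at its lowest located minimum at ωB97M-V/def2-TZVP//B3LYP-D3(BJ)/def2-SVP in the gas phase goes with the lower reaction energy between the separate, relaxed molecules of the two sides.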